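`CCOC(=O)/[CH:6]=[S+:5]/[O-:2].FC(F)(F)[C:4]#[CH:7]`

Bonds to make in this step: C6-C7 and O2-C4, as drawn here: `CCOC(=O)/[CH:6]=[S+:5]/[O-:2].FC(F)(F)[C:4]#[CH:7]>>CCOC(=O)[C@@H:6]1[S:5][O:2][C:4](C(F)(F)F)=[CH:7]1`. As drawn, from left to right, this step is a 1,3-dipolar cycloaddition of a sulfine (a thiocarbonyl oxide) to an alkyne. This sulfine has two forms, and this step starts from the one with the larger group on carbon across from the oxygen; its barrier and reaction energy count from that form alone.

Nothing is drawn as broken outright, but other connections need watching as well. C6-S5 is drawn double on the left, and it drops to a single bond. C7-C4 is drawn triple on the left and double on the right. S5-O2 is drawn single on both sides, with formal charges on the left (plus on S5, minus on O2) and none on the right.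

Reading the left side atom by atom: in the sulfine `CCOC(=O)/[CH:6]=[S+:5]/[O-:2]`, C6 carries the ester group and one hydrogen and is double-bonded to S5, and S5 carries O2. In the alkyne `FC(F)(F)[C:4]#[CH:7]`, C4 carries the trifluoromethyl group and C7 carries the hydrogen. The outer atoms of the chain C6, S5, O2 are the ones that get new partners: C6 pairs with C7, and O2 pairs with C4.

On the right, `CCOC(=O)[C@@H:6]1[S:5][O:2][C:4](C(F)(F)F)=[CH:7]1` is a five-membered ring running S5, O2, C4, C7, C6 and back to S5. C6 is now bound to S5, C7 and the ester group. C4 sits between O2 and C7 and still holds the trifluoromethyl group. S5 is bound to C6 and O2 and carries no formal charge. The ester group and the trifluoromethyl group carry no labels, and their own bonds stay as drawn.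

Now the path. The level is B3LYP-D3(BJ)/def2-SVP in the gas phase, the energies are given in electronic energy and a barrier is counted from the complex of the two partners, unless something else is named. Bond orders are Wiberg bond orders in the IAO basis and charges are IAO charges. Along the path the bonds change in one stage.

For the distances, look at C6-C7 and O2-C4: once 2% of the stretch of the path in which the bonds change lies behind, the electronic energy at B3LYP-D3(BJ)/def2-SVP in the gas phase has come to 7.7 kcal/mol above the complex of the two partners; C6-C7 measures 2.64 Å (bond order 0.06), O2-C4 measures 2.54 Å (0.06).

Where on the path does the transition state lie? The transition state comes at 40% of the stretch of the path in which the bonds change. How high is it? The calculation gives a 16.2 kcal/mol barrier in electronic energy above the complex of the two partners at B3LYP-D3(BJ)/def2-SVP in the gas phase. Beside that stands a 23.8 kcal/mol barrier in electronic energy above the complex of the two partners at ωB97M-V/def2-TZVP//B3LYP-D3(BJ)/def2-SVP in the gas phase. And how far has the change in the forming bonds come at that saddle point? At the transition state the two forming bonds stand, on average, at 30% of their change in bond order; under 40% counts as early and over 60% as late, so it is early; the per cent of the stretch measures something else, the place on the way.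

Then look again at C6-C7 and O2-C4: once 98% of the stretch of the path in which the bonds change lies behind, the electronic energy at B3LYP-D3(BJ)/def2-SVP in the gas phase has come to 40.4 kcal/mol below the complex of the two partners; C6-C7 measures 1.60 Å (bond order 0.97), O2-C4 measures 1.43 Å (1.00).

At 98% of that stretch the path is not yet at its end: the energy there lies 20.6 kcal/mol above the minimum at the product end of the path. The step as a whole has a reaction energy of -61.0 kcal/mol in electronic energy between the minima at the two ends of the path at B3LYP-D3(BJ)/def2-SVP in the gas phase. A basis as small as def2-SVP describes oxidised sulfur poorly. On the same geometries the more reliable ωB97M-V/def2-TZVP gives this step a reaction energy of -52.3 kcal/mol.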